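`COC(=O)[C:6]1=[C:3](c2ccccc2)[CH2:9][N:7]=[N:8][CH2:2]1`

The starting material contains a six-membered ring with two nitrogens in it. Going round the ring, the atoms are C2, C6, C3, C9, N7 and N8. C6 carries the ester group and C3 carries the phenyl group, and a carbon-carbon double bond joins these two atoms. C2 is a methylene carbon next to C6, and C9 is a methylene carbon next to C3. N8 stands on C2 and N7 stands on C9, and a double bond joins the two nitrogens. Neither C6 nor C3 holds a nitrogen: the ester group and the phenyl group stand next to the carbons that lose one.

The reaction as drawn is `COC(=O)[C:6]1=[C:3](c2ccccc2)[CH2:9][N:7]=[N:8][CH2:2]1>>COC(=O)[C:6]([C:3](c1ccccc1)=[CH2:9])=[CH2:2].[N:7]#[N:8]`. Two bonds break, C9-N7 and C2-N8. N7 and N8 leave as dinitrogen. C9-C3 and C6-C2 rise to double bonds, N7-N8 rises to a triple bond, and C3-C6 drops to a single bond. In the diene the ester group stays on C6 and the phenyl group on C3. As drawn, from left to right, this step is a retro-Diels-Alder loss of dinitrogen from a 3,6-dihydropyridazine to a diene.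

Now the energies and the bonds. Energies are given in electronic energy at B3LYP-D3(BJ)/def2-SVP in the gas phase, unless something else is named, and a barrier is counted from the minimum at the reactant end of the path. By bond order is meant the Wiberg bond order in the IAO basis, by charge the IAO charge. The path runs in one stage.

The bonds to watch are C9-N7 and C2-N8. 2% into the stretch of the path in which the bonds change, the electronic energy at B3LYP-D3(BJ)/def2-SVP in the gas phase stands at 2.8 kcal/mol above the minimum at the reactant end of the path; C9-N7 is 1.60 Å long (bond order 0.87), C2-N8 is 1.53 Å long (0.92).

Where on the path does the transition state lie? The transition state comes at 30% of the stretch of the path in which the bonds change.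

How far have the bond changes come at that point? Judged by how far the bond changes have come, the transition state is early.

How high does the transition state stand? The climb comes out as a 10.3 kcal/mol barrier in electronic energy above the minimum at the reactant end of the path at B3LYP-D3(BJ)/def2-SVP in the gas phase, and beside it stands a 12.9 kcal/mol barrier in electronic energy above the minimum at the reactant end of the path at ωB97M-V/def2-TZVP//B3LYP-D3(BJ)/def2-SVP in the gas phase.

At the transition state, how do C9-N7 and C2-N8 stand? 30% into the stretch of the path in which the bonds change, the electronic energy at B3LYP-D3(BJ)/def2-SVP in the gas phase stands at 10.3 kcal/mol above the minimum at the reactant end of the path; C9-N7 is 1.95 Å long (bond order 0.51), C2-N8 is 1.73 Å long (0.65).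

Look once more at C9-N7 and C2-N8. 49% into that stretch the energy stands at 4.9 kcal/mol; C9-N7 is 2.13 Å long (bond order 0.27), C2-N8 is 1.95 Å long (0.35).

At 49% of that stretch the path is not yet at its end: the energy there lies 36.5 kcal/mol above the minimum at the product end of the path. The step as a whole has a reaction energy of -31.6 kcal/mol in electronic energy between the minima at the two ends of the path at B3LYP-D3(BJ)/def2-SVP in the gas phase. On the same geometries the more reliable ωB97M-V/def2-TZVP gives this step a reaction energy of -37.2 kcal/mol.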